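How high is the barrier of this step, and what does "the barrier" mean when people quote several numbers for it?

Let us begin with the drawing, because the structures come before any number: `CC(=O)O/[CH:5]=[CH:7]/[CH:1]=[CH:4]/C.FC[CH:2]=[O:3]>>CC(=O)O[C@@H:5]1[CH:7]=[CH:1][C@H:4](C)[O:3][C@H:2]1CF`. C5 carries the acetoxy group and C4 carries a methyl group, with C7 and C1 between them in the chain. C2 is the aldehyde carbon, double-bonded to O3, and it carries the fluoromethyl group. Two bonds form, C5-C2 and C4-O3, and the product holds a six-membered ring with one oxygen in it. C7-C1 rises to a double bond, while C5-C7, C1-C4 and C2-O3 each drop to a single bond.

The step drawn here, read from left to right, is a hetero-Diels-Alder reaction of a diene with a heterodienophile.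

In the calculation, the transition state is exo, and the reacting atoms form a ring of six.

Now, what could one say before calculating anything? The forecaster reasoned that the oxygen on C5 would push electrons into the diene and that the fluoromethyl group would activate the aldehyde. It reasoned that an aldehyde with no acid present would remain a poor partner and that the diene would have to pay to reach its cisoid shape. The forecaster expected a barrier above that of a comparable all-carbon case. The forecaster reasoned that two pi bonds would be traded for a new carbon-carbon and a new carbon-oxygen sigma bond. It thought the strong carbonyl pi bond would make the step release less energy than a carbon-only case.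

Now to the calculation, with one convention settled at the outset: unless the sentence names something else, read every energy as electronic energy at ωB97M-V/def2-TZVP on geometries from B3LYP-D3(BJ)/def2-SVP in the gas phase and every barrier as measured from the separated molecules. The calculation finds a barrier of 21.2 kcal/mol at ωB97M-V/def2-TZVP//B3LYP-D3(BJ)/def2-SVP in the gas phase, in electronic energy, above the separated molecules. The blind forecast of 27.0 kcal/mol for the barrier in electronic energy above the separated molecules at ωB97M-V/def2-TZVP//B3LYP-D3(BJ)/def2-SVP in the gas phase was 5.8 kcal/mol too high.

That is one number of several, so let us walk along the kinds of energy. Next comes a barrier of 23.6 kcal/mol at ωB97M-V/def2-TZVP//B3LYP-D3(BJ)/def2-SVP in the gas phase, in electronic energy with zero-point energy, above the separated molecules. After that stands a barrier of 22.4 kcal/mol at ωB97M-V/def2-TZVP//B3LYP-D3(BJ)/def2-SVP in the gas phase, in enthalpy, above the separated molecules. The third stop is a barrier of 38.0 kcal/mol at ωB97M-V/def2-TZVP//B3LYP-D3(BJ)/def2-SVP in the gas phase, in free energy (harmonic, 1 atm), above the separated molecules.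

The treatment of low modes after Grimme gives each vibration an entropy between that of a harmonic oscillator and that of a free rotor, closer to the rotor the softer the vibration, while zero-point energy and enthalpy stay harmonic. Under that treatment the saddle point carries a barrier of 37.9 kcal/mol at ωB97M-V/def2-TZVP//B3LYP-D3(BJ)/def2-SVP in the gas phase, in free energy (low modes after Grimme, 1 atm), above the separated molecules. The standard state is the remaining choice, and here stand a barrier of 36.1 kcal/mol at ωB97M-V/def2-TZVP//B3LYP-D3(BJ)/def2-SVP in the gas phase, in free energy (harmonic, 1 M), above the separated molecules and a barrier of 36.0 kcal/mol at ωB97M-V/def2-TZVP//B3LYP-D3(BJ)/def2-SVP in the gas phase, in free energy (low modes after Grimme, 1 M), above the separated molecules.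

Now keep the structures as they are and change the method. On the geometries optimised at B3LYP-D3(BJ)/def2-SVP, the saddle point's and those of the minima on both sides, the barrier in electronic energy above the separated molecules in the gas phase comes to 14.6 kcal/mol at B3LYP-D3(BJ)/def2-SVP, 21.5 kcal/mol at M06-2X/def2-TZVP, 18.1 kcal/mol at PBE0-D3(BJ)/def2-TZVP and 21.2 kcal/mol at ωB97M-V/def2-TZVP. Going from B3LYP-D3(BJ)/def2-SVP to M06-2X/def2-TZVP//B3LYP-D3(BJ)/def2-SVP, in electronic energy in the gas phase, raises the barrier, counted from the separated molecules, by 6.9 kcal/mol, and going from B3LYP-D3(BJ)/def2-SVP to PBE0-D3(BJ)/def2-TZVP//B3LYP-D3(BJ)/def2-SVP, in electronic energy in the gas phase, raises the barrier, counted from the separated molecules, by 3.5 kcal/mol.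

The solvent models come at the end of the list. Going from the gas phase to a conductor-like polarizable continuum model of toluene at B3LYP-D3(BJ)/def2-SVP, in electronic energy, raises the barrier, counted from the separated molecules, by 1.2 kcal/mol, and going from the gas phase to the SMD (solvation model based on density) continuum model of toluene at B3LYP-D3(BJ)/def2-SVP, in electronic energy, raises the barrier, counted from the separated molecules, by 1.4 kcal/mol. Going from the gas phase to a conductor-like polarizable continuum model of acetonitrile at B3LYP-D3(BJ)/def2-SVP, in electronic energy, raises the barrier, counted from the separated molecules, by 2.2 kcal/mol, and going from the gas phase to the SMD (solvation model based on density) continuum model of acetonitrile at B3LYP-D3(BJ)/def2-SVP, in electronic energy, raises the barrier, counted from the separated molecules, by 2.1 kcal/mol.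

Finally, let us see where the step leads. The path has a -26.1 kcal/mol reaction energy at ωB97M-V/def2-TZVP//B3LYP-D3(BJ)/def2-SVP in the gas phase, in electronic energy, between the minima at the two ends of the path. The step also has a -29.3 kcal/mol reaction energy at ωB97M-V/def2-TZVP//B3LYP-D3(BJ)/def2-SVP in the gas phase, in electronic energy, between the separate, relaxed molecules of the two sides. The geometry's own method shows a -22.0 kcal/mol reaction energy at B3LYP-D3(BJ)/def2-SVP in the gas phase, in electronic energy, between the minima at the two ends of the path. The blind forecast of -22.0 kcal/mol for the reaction energy in electronic energy between the separate, relaxed molecules of the two sides at ωB97M-V/def2-TZVP//B3LYP-D3(BJ)/def2-SVP in the gas phase was 7.3 kcal/mol too high.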